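The reaction as drawn is `c12c(n[nH]c1[n:6]cc(Br)c2)NC(=O)c1ccc(OC)cc1.C(=C)[CH2:9][Br:5]>>c1c(ccc(c1)OC)C(Nc1c2cc(c[n+:6]([CH2:9]C=C)c2[nH]n1)Br)=O.[Br-:5]`. N6 sits in a six-membered ring. One of its neighbours is a ring carbon bearing hydrogen, and the other is a ring-fusion carbon joined to the hydrogen-bearing nitrogen of the fused five-membered ring. Beyond the hydrogen-bearing neighbour, the next ring carbon carries a bromine, and an amide group stands on the five-membered ring. In the other reactant, C9 is a methylene carbon that carries Br5 and a vinyl group.

The drawing shows a substitution of halide by the ring nitrogen of a pyridine-type ring.

Which bonds change? N6-C9 forms and C9-Br5 breaks. In the product, N6 bears a formal positive charge and Br5 appears as bromide. This leaves several questions open: how long are the two bonds at the saddle point, how much bonding remains in each, and which partner gives up electrons there?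

How long is C9-Br5 in the allyl bromide? The calculation finds C9-Br5 of length 1.96 Å at the path's reactant end.

And at the transition state? The optimised structure shows N6-C9 of length 1.93 Å and C9-Br5 at 2.58 Å in the transition state.

How long does the new bond come out in the product? The computed structure has N6-C9 at 1.49 Å at the product end of the path.

How nearly in line do the three reacting atoms stand at the saddle point? The geometry there has N6-C9-Br5 at 160° in the transition state.

How much bonding does each of the two bonds carry? Here, GFN2-xTB supplied the Wiberg bond orders and the charges. The transition state has a bond order of 0.36 for N6-C9 in the transition structure and a bond order of 0.44 for C9-Br5.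

Which partner gives electrons? In the calculation, the substrate has given up charge at the transition state, and the allyl bromide has taken up charge at the saddle point.

How high is the step?

Behind both energies and geometries stands the neural network potential OrbMol v2. Numbers mean gas-phase electronic energy, counted from the separated molecules, unless said otherwise. For this displacement the calculation yields a 28.5 kcal/mol barrier. The barrier belongs to one initial conformer. The potential mimics ωB97M-V/def2-TZVPD.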